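A: The forecaster saw the two drawn structures, the list of changing bonds, the level and the medium. It saw no number. The reactant is `[H]/N=[C:8]1\[NH:2][C:3]1(CC)[CH2:9]C`, the product `[H]/N=[C:8]([CH2:9]C)/[C:3](CC)=[N:2]/[H]`.

B: Read the drawing for me.

A: In the reactant C8, N2 and C3 make a three-membered ring. C8 bears an exocyclic imino group, and C3 bears two ethyl groups, one of them attached through C9. In the product the ring is gone. C8-N2 breaks, C9-C3 breaks, C9-C8 forms, and C3-N2 rises to a double bond. The reacting atoms C9, C8, N2 and C3 form a ring of four atoms at the saddle point.

B: How did the forecaster argue toward a barrier?

A: The forecaster pictured the ring bond to nitrogen stretching, with electron density drifting onto N2. It reasoned that the exocyclic imino nitrogen could donate toward C8, so that the opening should be cheap. The forecaster judged a primary alkyl group to be a poor migrating group, so the shift was expected to carry the cost.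

B: And the position of the transition state?

A: The forecaster thought that a product side low in energy would pull the transition state toward the reactant. It reasoned that the alkyl shift should be the hard part, so it guessed a central transition state. The bridging carbon was expected to sit between its two partners, somewhat closer to the carbon it leaves.

B: Then the geometry. Where does C9 sit?

A: The saddle point shows C9-C8 at 2.21 Å and C9-C3 at 1.90 Å and C8-N2 at 2.34 Å at the transition state. On the two distances from C9: C9-C8 at the transition state, 2.21 Å, is longer than C9-C3, 1.90 Å.

B: What do bond orders mean here?

A: A word on the scheme: bond orders are Wiberg bond orders in the IAO basis and charges are IAO charges, at B3LYP-D3(BJ)/def2-SVP on the data set's geometries. The calculation gives a C9-C8 bond order of 0.29 at the transition state and a C9-C3 bond order of 0.49. For the ring bond it gives a C8-N2 bond order of 0.19, and beside it a C3-N2 bond order of 1.42.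

B: How far has each bond changed?

A: In shares of the change: C9-C8 stands at 30% of its change in bond order, C9-C3 stands at 51% of its change in bond order, and C8-N2 stands at 84% of its change in bond order. As an average, the three forming and breaking bonds have made 55% of their change in bond order on average.

B: And the charges on the four atoms?

A: The calculation puts -0.68 e on N2 and 0.27 e on C8. It puts -0.25 e on C9 and 0.16 e on C3.

B: Now the energies. By what convention?

A: The convention is this: barriers are counted from the reactant as the data set optimised it on its own; unless something else is named they are given in electronic energy, in the gas phase, at B3LYP-D3/TZVP. The RGD1 data set gives the energies, at B3LYP-D3/TZVP; ours, on the set's geometries, are the bond orders and charges, at B3LYP-D3(BJ)/def2-SVP; the set assigned the saddle point to this reaction with a trained classifier, and it reports no path followed from it at a DFT level.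

B: How high is the barrier?

A: The calculation gives a 63.2 kcal/mol barrier in electronic energy at B3LYP-D3/TZVP in the gas phase (above the reactant as the data set optimised it on its own).

B: And the two sides against each other?

A: The calculation gives a reaction energy of -22.7 kcal/mol in electronic energy at B3LYP-D3/TZVP in the gas phase (between the molecules of the two sides, each as the data set optimised it on its own). For the way back it gives a reverse barrier of 85.9 kcal/mol in electronic energy at B3LYP-D3/TZVP in the gas phase (above the product as the data set optimised it on its own).

B: Then the verdicts, one item at a time. The position?

A: On the position: the blind forecast that the transition state would be central holds: this is a central transition state.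

B: The forming bond?

A: On C9-C8: the blind forecast of 2.15 Å for C9-C8 at the transition state came out 0.06 Å too short, which counts as a hit.

B: The bond that C9 gives up?

A: On C9-C3: the forecast of 1.95 Å for C9-C3 came out 0.05 Å too long, which counts as a hit.

B: And the barrier?

A: On the barrier: the blind forecast of 34.0 kcal/mol for the barrier in electronic energy at B3LYP-D3/TZVP in the gas phase (above the reactant as the data set optimised it on its own) came out 29.2 kcal/mol too low.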